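In `[CH:8]#[N+:5][CH2-:2]`, C8 carries one hydrogen and is triply bonded to N5, which bears the positive formal charge; C2, the methylene end, bears the negative formal charge. In `COC(=O)[C:1]#[N:3]`, the nitrile carbon C1 carries a methyl ester group, and N3 is the nitrile nitrogen. The product side holds a single molecule, `COC(=O)[C:1]1=[N:3][CH2:2][N:5]=[CH:8]1`. The step drawn here, read from left to right, is a 1,3-dipolar cycloaddition of a nitrile ylide to a nitrile. Two new bonds stand on the product side: C8-C1 joins the hydrogen-bearing carbon of the ylide to the ester-bearing carbon of the nitrile, and C2-N3 joins the methylene end of the ylide to the nitrile nitrogen. C1-N3 is a triple bond on the reactant side and a double bond on the product side, and the triple bond at C8 is a double bond to N5 in the product. The product carries no formal charge, and its ring has five members, three carbon atoms and two nitrogen atoms. All energies are electronic energies in the gas phase; the two levels differ in how the energy is computed, not in the structures: the geometries are those of B3LYP-D3(BJ)/def2-SVP; each reaction energy is taken between the separate, relaxed molecules of the two sides. This step's reaction energy reads -67.3 kcal/mol at B3LYP-D3(BJ)/def2-SVP and -62.3 kcal/mol at B3LYP-D3(BJ)/def2-TZVP; the shift is +5.0 kcal/mol. For this class (39 counted steps), the same change of level shifts the reaction energy by +6.0 kcal/mol in the median, by +5.2 kcal/mol to +6.6 kcal/mol in eight of ten; among those counted, this step lies under that span. With a further step of this class in hand, add 6.0 kcal/mol to its reaction energy at B3LYP-D3(BJ)/def2-SVP to estimate the one at B3LYP-D3(BJ)/def2-TZVP, allowing 0.8 kcal/mol, as far as that span reaches from the median; what the margin covers is the shift's spread among the counted steps, not the error of either level. Worked on this step, -67.3 kcal/mol plus 6.0 kcal/mol makes -61.3 kcal/mol, against -62.3 kcal/mol at B3LYP-D3(BJ)/def2-TZVP, a gap of 1.0 kcal/mol, outside the margin.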